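On the left of the drawing stands `CC(C)[C:1](C)=[O+:3][BH-:7](C)C`. C1 carries a methyl group and an isopropyl group, and it is drawn double-bonded to O3. The neighbouring isopropyl carbon holds two methyl groups and a hydrogen. O3 bears a formal positive charge and has two neighbours, C1 and B7. B7 bears a formal negative charge and has four neighbours: two methyl groups, H7 and O3. No hydrogen sits directly on C1 in this structure, which gives C1 three neighbours. On the right of the drawing stands `CC(C)[C@@H:1](C)[O:3][B:7](C)C`. Here C1 has four different neighbours: the former H7, O3, the methyl group and the isopropyl group. The drawing gives this centre one defined configuration. O3 still has C1 and B7 as its two neighbours, now with no formal charge. B7 has three neighbours, the two methyl groups and O3, and it also has no formal charge.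

As drawn, from left to right, this step is a hydride shift from boron to carbon in the Lewis adduct of a borane and a carbonyl compound.

Reading the two structures side by side, H7 moves from B7 to C1, within a single molecule. Nothing enters and nothing leaves, and both sides are neutral overall. H7-C1 is the new bond. B7-H7 breaks. C1-O3 drops to a single bond. B7-O3 is drawn as a single line on both sides of the arrow. The two methyl groups on B7 keep their bonds to boron as drawn, and the methyl and isopropyl groups keep theirs to C1. The formal charges on O3 and B7 are gone on the right. The count of neighbours changes at two atoms: C1 goes from three to four, and B7 goes from four to three. A path was followed from the saddle point down to both ends, and the bonds to H7 are the ones to watch along it. How far have H7-C1 and B7-H7 come at the saddle point, and how does this step stand among others of its class?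

At B3LYP-D3(BJ)/def2-SVP in the gas phase: electronic energies, counted from the minimum at the reactant end of the path; a bond's progress is the share made of its change in Wiberg bond order between the path's two ends. 11.9 kcal/mol is the barrier, -40.5 kcal/mol the reaction energy. At the saddle point H7-C1 measures 1.97 Å (bond order 0.09) and B7-H7 measures 1.26 Å (bond order 0.81). The 180 steps of its class, computed alike, have a median of 11% for how far the two forming and breaking bonds have come at the saddle point, and eight of ten lie between 4% and 14%; here it is 11% on the mean: this step lies inside that span. Up to a reaction energy of -37.6 kcal/mol, their median, these steps make up the more downhill half, with saddle points at a median of 12%; the other half at 9%: 3 points apart, the more downhill half the further along, but step by step the tie is weak (a correlation of -0.23 between reaction energy and progress; short of -0.50): in this class the two halves do not part clearly; this step is of the more downhill half. Taken class by class, 154 classes computed alike: the classes' saddle points lie at a median of 26% in the third with the most downhill median reaction energies (-108.0 kcal/mol to -35.0 kcal/mol), 39% in the middle third, 51% in the third at the uphill end (-10.0 kcal/mol to +38.3 kcal/mol); this step's class, at -37.6 kcal/mol, belongs to the first third; for related steps textbooks know this direction, the more downhill the earlier the saddle point, as the Hammond postulate; inside this step's own class, as said, the halves do not show it. Within 7 points of the median of this step's class: there lie eight of ten or more of its steps, and so much a next step of the class has to allow for.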